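The reaction is drawn on a ring of five carbon atoms: `CC[C:1]1=[CH:6][C@@:3](C)([C:8](C)=O)[CH:9]=[CH:5]1>>CC[C:1]1=[CH:5][C@H:9]([C:8](C)=O)[C:3](C)=[CH:6]1`. On the left, C3 is the one ring atom with four single bonds; it bears a methyl group and an acetyl group, whose carbonyl carbon is C8. The ring neighbours of C3 are C6 and C9, each with one hydrogen. C6 is doubly bonded to C1, which bears the ethyl group, and C9 is doubly bonded to C5. On the right, the acetyl group stands on C9, next to its hydrogen, and C3 bears the methyl group alone. Read around the ring on the right, C1 is doubly bonded to C5 and C3 to C6, and C6 and C5 each still bear one hydrogen.

As drawn, from left to right, this step is a [1,5]-sigmatropic shift of an acyl group around a cyclopentadiene ring.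

The step forms C8-C9 and breaks C8-C3. In the ring, C1-C6 drops to a single bond, as does C9-C5, and C3-C6 rises to a double bond, as does C5-C1. The ethyl group stays on C1 throughout.

The level is B3LYP-D3(BJ)/def2-SVP in the gas phase, the energies are given in electronic energy and a barrier is counted from the minimum at the reactant end of the path, unless something else is named. By bond order is meant the Wiberg bond order in the IAO basis.

The atom to watch is C8, between C3 and C9. How far does C8 stand from each of them on the climb, and how high is the energy there? In the calculation, once 26% of the stretch of the path in which the bonds change lies behind, the electronic energy at B3LYP-D3(BJ)/def2-SVP in the gas phase has come to 12.8 kcal/mol above the minimum at the reactant end of the path; C8-C9 measures 2.17 Å (bond order 0.11), C8-C3 measures 1.71 Å (0.75).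

Where does the transition state lie? Along the path, the transition state comes at 47% of the stretch of the path in which the bonds change. At that point C8-C9 and C8-C3 are the bonds to read again. What do they measure there? Once 47% of the stretch of the path in which the bonds change lies behind, the electronic energy at B3LYP-D3(BJ)/def2-SVP in the gas phase has come to 22.5 kcal/mol above the minimum at the reactant end of the path; C8-C9 measures 1.96 Å (bond order 0.39), C8-C3 measures 1.97 Å (0.39).

How high does the transition state stand? The climb comes out as a barrier of 22.5 kcal/mol above the minimum at the reactant end of the path, in electronic energy at B3LYP-D3(BJ)/def2-SVP in the gas phase. Beside it stands a barrier of 26.5 kcal/mol above the minimum at the reactant end of the path, in electronic energy at ωB97M-V/def2-TZVP//B3LYP-D3(BJ)/def2-SVP in the gas phase. The path runs in one stage.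

How far has the change in bond order come at the transition state? The two forming and breaking bonds have made 49% of their change in bond order at the transition state, on average: by that measure (under 40% early, over 60% late) it is central; where it lies on the way, in per cent of the stretch, is another measure.

Past the saddle point, C8 is the atom to read once more. What do C8-C9 and C8-C3 measure at the close of the stretch in which they change? Computed there, once 100% of the stretch of the path in which the bonds change lies behind, the electronic energy at B3LYP-D3(BJ)/def2-SVP in the gas phase has come to 3.1 kcal/mol above the minimum at the reactant end of the path; C8-C9 measures 1.57 Å (bond order 0.88), C8-C3 measures 2.36 Å (0.05).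

The path goes on beyond the point at 100% of that stretch: the energy there is still 6.1 kcal/mol above the minimum at the product end of the path. The calculation gives a reaction energy that comes to -3.0 kcal/mol between the minima at the two ends of the path, in electronic energy at B3LYP-D3(BJ)/def2-SVP in the gas phase.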